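What sits on the reacting atoms? The acetyl member is drawn as `CC(=O)[CH:3]=[N+:1]=[N-:2].Clc1ccccc1C[C:4]#[CH:5]>>CC(=O)[C@H:3]1[N:1]=[N:2][C:4](Cc2ccccc2Cl)=[CH:5]1`. The diazo carbon C3 carries one hydrogen and a carbonyl group, and the chain runs on through N1 to N2 at its end. The alkyne has a hydrogen on C5 and a methylene group on C4, and that methylene group carries a chlorophenyl ring. Two bonds form, C3-C5 and N2-C4, and a ring of five atoms closes.

What is changed? The methoxycarbonyl member carries `COC(=O)[CH:3]=[N+:1]=[N-:2]` where the acetyl member carries `CC(=O)[CH:3]=[N+:1]=[N-:2]`. Both use the alkyne `C#CCc1ccccc1Cl`. The carbonyl carbon is bonded to C3, an atom that gains a bond, and the varied group stands on that carbonyl carbon: a methyl group in one member, a methoxy group in the other.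

What should the change do? The forecaster reasoned that the diazo partner would govern the reactivity. It reasoned that anything pulling electron density out of the diazo carbon would raise the barrier. It argued that a ketone carbonyl would pull harder on C3 than an ester carbonyl. It reasoned that the methoxy oxygen would feed electron density into the ester carbonyl and leave the diazo carbon better able to bond to the alkyne. It expected the methoxycarbonyl member to have the lower barrier, and it guessed a size for that gap.

Now the barriers. Unless something else is named, barriers are counted from the separated molecules and given in electronic energy, in the gas phase, at ωB97M-V/def2-TZVP//B3LYP-D3(BJ)/def2-SVP. The blind forecast that the methoxycarbonyl member would have the lower barrier does not hold: the barrier in electronic energy above the separated molecules at ωB97M-V/def2-TZVP//B3LYP-D3(BJ)/def2-SVP in the gas phase for the acetyl member, 18.3 kcal/mol, is lower than that for the methoxycarbonyl member, 19.5 kcal/mol. In the calculation, the barrier in electronic energy above the separated molecules at ωB97M-V/def2-TZVP//B3LYP-D3(BJ)/def2-SVP in the gas phase of the methoxycarbonyl member lies 1.2 kcal/mol above that of the acetyl member. For the size of that gap, the blind forecast of 1.2 kcal/mol for the gap by which the methoxycarbonyl member would lie below the other, both barriers taken in electronic energy above the separated molecules at ωB97M-V/def2-TZVP//B3LYP-D3(BJ)/def2-SVP in the gas phase, came out 2.4 kcal/mol too large.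

What do the two transition states look like? The bond to ask about is C3-C5, the new bond at the atom beside the varied group, and then N2-C4, with the charges on C3, N2, C5 and C4 beside them. By bond order is meant the Wiberg bond order in the IAO basis, by charge the IAO charge, at B3LYP-D3(BJ)/def2-SVP. The two members are about the same in the C3-C5 distance, the N2-C4 distance, the charge on C3, the charge on N2, the charge on C5 and the charge on C4, all at the transition state. As for the position on the path, the transition state is early in both members.

Where does the step end? The acetyl member gives `CC(=O)[C@@H:3]1[CH:5]=[C:4](Cc2ccccc2Cl)[N:2]=[N:1]1`. The drawn ring has a double bond between N1 and N2 and another between C4 and C5, and C3 is a ring carbon with one hydrogen and the carbonyl group. The reaction energy in electronic energy between the separate, relaxed molecules of the two sides at ωB97M-V/def2-TZVP//B3LYP-D3(BJ)/def2-SVP in the gas phase for the methoxycarbonyl member, -49.1 kcal/mol, is higher than that for the acetyl member, -51.0 kcal/mol.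

A second pair of barriers remains. The barrier in electronic energy above the separated molecules at B3LYP-D3(BJ)/def2-SVP in the gas phase for the acetyl member, 14.0 kcal/mol, and that for the methoxycarbonyl member, 14.4 kcal/mol, are about the same.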